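Here is the step as drawn: `c1(C[N:3](CCC[CH2:2][Br:1])[C@@H]2COc3n(cc(n3)[N+]([O-])=O)C2)cc(OC)c(OC(F)(F)F)cc1>>c1(cc(c(cc1)OC(F)(F)F)OC)C[N+:3]1([C@H]2Cn3cc([N+]([O-])=O)nc3OC2)[CH2:2]CCC1.[Br-:1]`. The forecaster reasoned that a neutral molecule would become a cation and an anion here. It reasoned that charge separation would be the main cost in the gas phase.

The drawing shows a displacement of bromide by an amine of the same chain, which closes a ring.

I read the atoms next. N3 carries three carbon groups: the benzylic carbon, a ring carbon and the chain. C2 is the terminal carbon of that chain and carries Br1. So N3-C2 forms and C2-Br1 breaks. I commit to that reading.

Now I follow the forecaster through the barrier. The forecaster reasoned that the tether would hold N3 near C2. It thought that only a few chain rotors would freeze, so the free energy barrier should stay close to the electronic one. Bromide should leave readily from an open primary carbon. The departing bromide should also gain attraction from the cation. Against that, the forecaster thought that the groups on N3 would weaken its lone pair. The ring closure could also miss a perfectly linear attack. The forecaster judged both lists and named one value for the barrier.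

I follow the same reasoning to the lengths. The forecaster reasoned that charge must separate before anything can stabilise it. It expected C2-Br1 to be strongly stretched at the saddle point. It expected N3-C2 to be fairly advanced there and clearly longer than the final bond.

Now I turn to the calculation.

The geometries and energies are those of OrbMol v2 (a neural network potential). Gas-phase free energy (298 K, 1 atm, Grimme's treatment of low modes) is meant, measured from the minimum on the reactant side.

I take the height first. The calculation puts the step at a 30.5 kcal/mol barrier. The blind guess of 25.0 kcal/mol for the barrier ended up 5.5 kcal/mol too low. The path started from a single initial conformer.

I note the balance of the step too. Here the computation yields a 10.2 kcal/mol reaction energy, between the minima at either end, where the products remain together as an ion pair.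

Bond orders come next. The Wiberg bond orders are those of GFN2-xTB. The saddle point carries N3-C2 with a bond order of 0.34 in the transition structure and C2-Br1 with a bond order of 0.52.

Now the lengths, one bond at a time. The product has an N3-C2 distance of 1.52 Å in the path's last minimum. The saddle point has an N3-C2 length of 2.00 Å at the transition state. The forecast of 2.05 Å for N3-C2 turned out 0.05 Å too long.

I turn to the breaking bond. The reactant has C2-Br1 measuring 1.95 Å at the path's reactant end. The saddle point shows a C2-Br1 distance of 2.55 Å at the saddle point. The forecast of 2.60 Å for C2-Br1 turned out 0.05 Å too long. The potential was built to copy ωB97M-V in def2-TZVPD. The reaction energy is uphill only because nothing solvates the ions in the gas phase: in a polar solvent such a ring closure runs downhill, to the ammonium salt.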